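I start with what is drawn. The diene is `C/[CH:8]=[CH:3]/[CH:7]=[CH:4]/Cl`. Its chain of reacting atoms runs C8, C3, C7, C4. C8 bears a methyl group. C4 bears a chlorine. The other molecule is `[CH2:6]=[CH:2]C(=O)C(F)(F)F`. There C2 bears the ketone group, which in turn carries the trifluoromethyl group. C6 is a plain methylene end.

Now the bonds. C8-C6 forms. C4-C2 forms. C3-C7 rises to a double bond. C8-C3 drops to a single bond, and C7-C4 drops to a single bond. C6-C2 drops to a single bond. The product is `C[C@@H]1C=C[C@H](Cl)[C@H](C(=O)C(F)(F)F)C1`. The reacting atoms form a ring of six atoms at the transition state, endo, with the diene s-cis.

How high is the climb? The forecaster reasoned that the ketone, sharpened by the trifluoromethyl group, pulls density out of the alkene and should ease the step. It thought the methyl group pushes some density in, and that the chlorine pulls and gives at once. The forecaster judged the diene to be of middling reactivity. It expected some cost from substituents on both diene ends. For the reaction energy, the forecaster reasoned that the trade of two pi bonds for two sigma bonds would release much energy, and it expected lost conjugation in both partners to take some back.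

I need a convention: what follows is electronic energy at ωB97M-V/def2-TZVP on geometries from B3LYP-D3(BJ)/def2-SVP in the gas phase wherever nothing else is named, with each barrier counted from the separated molecules. The saddle point then stands at a barrier in electronic energy above the separated molecules at ωB97M-V/def2-TZVP//B3LYP-D3(BJ)/def2-SVP in the gas phase that comes to 13.3 kcal/mol. On the height: the blind forecast of 13.0 kcal/mol for the barrier in electronic energy above the separated molecules at ωB97M-V/def2-TZVP//B3LYP-D3(BJ)/def2-SVP in the gas phase lies 0.3 kcal/mol under the calculated value and counts as a hit. The product side comes out with a reaction energy of -45.1 kcal/mol in electronic energy between the separate, relaxed molecules of the two sides at ωB97M-V/def2-TZVP//B3LYP-D3(BJ)/def2-SVP in the gas phase. The blind forecast of -38.0 kcal/mol for the reaction energy in electronic energy between the separate, relaxed molecules of the two sides at ωB97M-V/def2-TZVP//B3LYP-D3(BJ)/def2-SVP in the gas phase lies 7.1 kcal/mol over the calculated value.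

Next, the starting point of the count. The two partners form a complex, and from it I find a barrier in electronic energy above the complex of the two partners at ωB97M-V/def2-TZVP//B3LYP-D3(BJ)/def2-SVP in the gas phase that comes to 15.0 kcal/mol.

Now the same geometries at other levels. Side by side, on the geometries optimised at B3LYP-D3(BJ)/def2-SVP, the saddle point's and those of the minima on both sides, the barrier in electronic energy above the separated molecules in the gas phase comes to 5.7 kcal/mol at B3LYP-D3(BJ)/def2-SVP, 9.5 kcal/mol at M06-2X/6-31G(d), 12.5 kcal/mol at ωB97X-D/6-311+G(d,p), 14.7 kcal/mol at ωB97X-D/def2-TZVP and 13.3 kcal/mol at ωB97M-V/def2-TZVP. Against the geometry's own level, in electronic energy in the gas phase, the change from B3LYP-D3(BJ)/def2-SVP to M06-2X/6-31G(d)//B3LYP-D3(BJ)/def2-SVP raises the barrier, counted from the separated molecules, by 3.8 kcal/mol. Likewise, in electronic energy in the gas phase, the change from B3LYP-D3(BJ)/def2-SVP to ωB97X-D/6-311+G(d,p)//B3LYP-D3(BJ)/def2-SVP raises the barrier, counted from the separated molecules, by 6.8 kcal/mol. With the triple-zeta basis, in electronic energy in the gas phase, the change from B3LYP-D3(BJ)/def2-SVP to ωB97X-D/def2-TZVP//B3LYP-D3(BJ)/def2-SVP raises the barrier, counted from the separated molecules, by 9.0 kcal/mol.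

The medium comes at the end. For toluene, going from the gas phase to the SMD (solvation model based on density) continuum model of toluene at B3LYP-D3(BJ)/def2-SVP, in electronic energy, moves the barrier, counted from the separated molecules, by 0.1 kcal/mol, which counts as about the same. For acetonitrile, going from the gas phase to the SMD (solvation model based on density) continuum model of acetonitrile at B3LYP-D3(BJ)/def2-SVP, in electronic energy, moves the barrier, counted from the separated molecules, by 1.0 kcal/mol, which counts as about the same.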